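The forecaster's first thought was that this should be a cycloaddition in a single pass. I start there and keep to its line of thought.

Here is what I can read off the drawing. Partner A is `[CH2:1]=[CH:3]/[CH:2]=[CH:6]/Br`, which bears C1, C2, C3 and C6, and partner B is `[CH2:7]=[C:9](Br)C(=O)OC`, which bears C7 and C9. The whole change is `Br/[CH:6]=[CH:2]/[CH:3]=[CH2:1].COC(=O)[C:9](Br)=[CH2:7]>>COC(=O)[C@:9]1(Br)[C@H:6](Br)[CH:2]=[CH:3][CH2:1][CH2:7]1`. Two new bonds are needed, C1-C7 and C6-C9. They close a six-membered ring in the product `COC(=O)[C@@:9]1(Br)[CH2:7][CH2:1][CH:3]=[CH:2][C@H:6]1Br`. C1 and C7 are methylene ends. C6 carries a bromine. C9 carries a bromine and the ester group.

Now the reasoning about the lengths. The forecaster reasoned that two bare methylene ends should be easy to bring together. It thought that the frontier orbital lobes would be largest on exactly these two carbons. The bond between them was expected to be clearly the shorter one at the saddle point. The forecaster argued that the other pair of carbons would resist approach, since each bears a bromine and one bears the ester group too. That bond was expected to stay long.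

Then the barrier. The forecaster judged that an ester-bearing alkene with a simple diene should react accessibly. It reasoned that the two bromines at one forming bond would add cost, and that the loss of conjugation in the diene would add cost as well. A small help from dispersion was expected.

Finally the place of the saddle point on the path. The forecaster pictured one bond under way and the other not yet begun. It concluded that the transition state would therefore sit in the middle of the path.

That is all the forecast. I turn to the calculation and take the geometry as my starting question. How close are the methylene ends at the saddle point? The optimised structure has a C1-C7 distance of 1.99 Å at the transition state. On this contact: the forecast of 2.12 Å for C1-C7 came out 0.13 Å too long, which counts as a hit.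

Next, the substituted pair. Here the computed geometry shows a C6-C9 distance of 2.69 Å. The forecast of 2.65 Å for C6-C9 came out 0.04 Å too short, which counts as a hit.

Both values can be set beside the finished ring. The path ends with a C1-C7 distance of 1.54 Å at the product end of the path and a C6-C9 distance of 1.56 Å.

Lengths are one thing. I also want to know how much bonding is there. A word on the bookkeeping: the charges are IAO charges and the bond orders are of Wiberg's kind, in the IAO basis, at B3LYP-D3(BJ)/def2-SVP. By that measure, C1-C7 stands at 50% of its change in bond order at the transition state, and C6-C9 stands at 19% of its change in bond order. I commit to the average as well: on average the two forming bonds stand at 34% of their change in bond order. As for where the saddle point sits on the path, the blind forecast that the transition state would be central does not hold: this is an early transition state.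

Is there charge flow between the two molecules? In the calculation, partner A has given up 0.13 e of charge at the transition state. The orbitals point the same way, because the gap from the HOMO of partner A to the LUMO of partner B at B3LYP-D3(BJ)/def2-SVP, 4.8 eV, is smaller than the gap from the HOMO of partner B to the LUMO of partner A at B3LYP-D3(BJ)/def2-SVP, 5.9 eV.

Now the energies. The convention comes in here: energies are given in electronic energy at ωB97X-D/def2-TZVP//B3LYP-D3(BJ)/def2-SVP in the gas phase, unless something else is named, and a barrier is counted from the separated molecules.

What does the ring closure pay back? I find a reaction energy in electronic energy between the separate, relaxed molecules of the two sides at ωB97X-D/def2-TZVP//B3LYP-D3(BJ)/def2-SVP in the gas phase that comes to -47.7 kcal/mol.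

How is the climb built up? At the level of the geometry, the 16.2 kcal/mol of electronic energy to distort partner A, the 10.5 kcal/mol of electronic energy to distort partner B and the electronic interaction energy of -19.3 kcal/mol between them add up to the barrier of 7.4 kcal/mol in electronic energy above the separated molecules at B3LYP-D3(BJ)/def2-SVP in the gas phase. Of the two costs, the electronic distortion energy of partner B at B3LYP-D3(BJ)/def2-SVP in the gas phase, 10.5 kcal/mol, is smaller than that of partner A, 16.2 kcal/mol.

One question is left, the height of the climb at the level of the convention. The calculation gives a barrier of 16.5 kcal/mol in electronic energy above the separated molecules at ωB97X-D/def2-TZVP//B3LYP-D3(BJ)/def2-SVP in the gas phase. For this number, the blind forecast of 18.0 kcal/mol for the barrier in electronic energy above the separated molecules at ωB97X-D/def2-TZVP//B3LYP-D3(BJ)/def2-SVP in the gas phase came out 1.5 kcal/mol too high, which counts as a hit.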